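`COC[C@H:2](C)[C:1](=O)[N:7]=[N+:8]=[N-:3]>>COC[C@H:2](C)[N:7]=[C:1]=O.[N:8]#[N:3]`

`CC(=O)N(C)[C@@H:2](C)[C:1](=O)[N:7]=[N+:8]=[N-:3]>>CC(=O)N(C)[C@@H:2](C)[N:7]=[C:1]=O.[N:8]#[N:3]`

As drawn, from left to right, either reaction is a Curtius rearrangement.

The single change between the two structures lies in one substituent on C2: the methoxymethyl member carries a methoxymethyl group there, joined to C2 through its methylene carbon, and the acetyl(methyl)amino member carries an acetyl(methyl)amino group, joined to C2 through its nitrogen. The rest of the two reactants is drawn alike. Each is an acyl azide: C1 is a carbonyl carbon bonded to C2 and to N7, and N7, N8 and N3 make up the azide chain, with N3 at its end. Besides the varied group, C2 bears a methyl group, a hydrogen and C1, and it is a stereocentre in both members. In both reactions one bond forms and two break: C2-N7 forms, C2-C1 breaks and N7-N8 breaks. C1-N7 rises to a double bond, and N8-N3 to a triple bond. The varied group stands directly on a reacting atom: C2 takes up the new bond to N7 and gives up its bond to C1. Each member yields an isocyanate, in which C1 keeps its oxygen, and a molecule of dinitrogen made of N8 and N3.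

One set of geometries, from B3LYP-D3(BJ)/def2-SVP, serves both kinds of energy, and the harmonic frequencies come from there too; both members' barriers are counted from the reactant at its lowest located minimum; the barriers are told at B3LYP-D3(BJ)/def2-SVP, in the gas phase, all of them; which barrier is the lower is said only for gaps over 1.0 kcal/mol; the free energies are for 298.15 K, each molecule taken as an ideal gas at 1 atm.

In electronic energy the barrier is 35.7 kcal/mol for the methoxymethyl member and 33.1 kcal/mol for the acetyl(methyl)amino member; the gap is 2.6 kcal/mol, and the lower barrier is the acetyl(methyl)amino member's.

The barriers in free energy are 32.4 kcal/mol for the methoxymethyl member and 30.9 kcal/mol for the acetyl(methyl)amino member; the gap is 1.5 kcal/mol, and the lower barrier is the acetyl(methyl)amino member's.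

From electronic energy to free energy the methoxymethyl member's barrier moves by -3.3 kcal/mol and the acetyl(methyl)amino member's by -2.2 kcal/mol; taken as the acetyl(methyl)amino member's barrier less the methoxymethyl member's, the gap is -2.6 kcal/mol in electronic energy and -1.5 kcal/mol in free energy, a move of 1.1 kcal/mol.

For the 297 pairs counted in this class, which 203 reactions make up, a barrier's move has a median size of 3.7 kcal/mol, a gap's move one of 0.4 kcal/mol, and eight of ten gaps move by no more than 0.6 kcal/mol; where the gap is called in electronic energy, in 146 pairs, the order holds in free energy in 126, turns in none and is too close to call in 20; this pair is among those counted.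

As for a further pair of this class, the gap in free energy is estimated as the gap in electronic energy, plus or minus 0.6 kcal/mol in eight cases of ten; the barriers themselves move at least twice as far: 3.7 kcal/mol in the median against 0.4 kcal/mol; the 0.6 kcal/mol comes from the spread of the gaps' moves and holds nothing of the error of the harmonic treatment.

This pair's own move of the gap, 1.1 kcal/mol, lies beyond the 0.6 kcal/mol of eight in ten; and the order stands: the lower barrier is the acetyl(methyl)amino member's in electronic energy and in free energy.

How often such an estimate holds was counted on some computed cases of the class; for further cases it may hold less often.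

B3LYP-D3(BJ)/def2-SVP puts the electronic barriers too high: on the same geometries ωB97M-V/def2-TZVP gives 27.9 kcal/mol for the methoxymethyl member and 27.5 kcal/mol for the acetyl(methyl)amino member. By those values the two barriers are too close to rank. In free energy, by the same corrections as above, they become 24.6 kcal/mol for the methoxymethyl member and 25.3 kcal/mol for the acetyl(methyl)amino member, so there the two barriers are too close to rank.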